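`CS[C:2](=[S:8])[O:6][C:7](C)(C)[CH2:9]COC(C)=O`

The bonds to be made and broken, H9-S8, H9-C9 and C7-O6, are read from the labelled reaction `CS[C:2](=[S:8])[O:6][C:7](C)(C)[CH2:9]COC(C)=O>>CS[C:2]([SH:8])=[O:6].CC(=O)OC[CH:9]=[C:7](C)C`. The step drawn here, read from left to right, is a Chugaev elimination. The reactant is an ester of dithiocarbonic acid: C2 carries a methylthio group, a double bond to S8 and a single bond to O6, and O6 is joined to C7. Besides O6, C7 bears two methyl groups and C9. C9 is a methylene carbon that holds H9 and is joined to a second methylene carbon, whose oxygen belongs to an acetate ester. One molecule stands on the left and two stand on the right. H9 passes from C9 to S8, which gives the new bond H9-S8, and O6 leaves C7 and stays on C2. In the first product, O6-C2 rises to a double bond and C2-S8 drops to a single bond: this molecule is a thiocarbonate with a methylthio group on C2 and a thiol group at S8. In the second product, an acetate ester of an unsaturated alcohol, C9-C7 rises to a double bond, with two methyl groups on C7 and one hydrogen on C9. The atoms H9, S8, C2, O6, C7 and C9 make up the ring of six atoms at the transition state. All energies are electronic energies in the gas phase; the two levels differ in how the energy is computed, not in the structures: the geometries are those of B3LYP-D3(BJ)/def2-SVP; by reaction energy is meant the difference between the separate, relaxed molecules of the two sides. From B3LYP-D3(BJ)/def2-SVP to B3LYP-D3(BJ)/def2-TZVP this step's reaction energy goes from 15.9 kcal/mol to 8.2 kcal/mol: a shift of -7.7 kcal/mol. In this class, with 148 steps counted, the shift has a median of -5.9 kcal/mol, eight of ten from -7.3 kcal/mol to -5.0 kcal/mol; among those counted, this step lies under that span. On a further step of the class, take 5.9 kcal/mol off its reaction energy at B3LYP-D3(BJ)/def2-SVP to estimate the one at B3LYP-D3(BJ)/def2-TZVP, with a margin of 1.4 kcal/mol (how far that span reaches from its median); the margin tells how well the one level can stand in for the other in this class, not how accurate either is. This step by the rule: 15.9 kcal/mol less 5.9 kcal/mol comes to 10.0 kcal/mol, where B3LYP-D3(BJ)/def2-TZVP gives 8.2 kcal/mol; the two values lie 1.8 kcal/mol apart, outside the margin.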